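Start with what you can read off the drawing, the groups on and next to the reacting atoms: `C[C@:3]12[C@H]([N+](=O)[O-])[C@H](C3CC3)[C@H:1]([CH:7]=[N:9]1)[N:2]=[N:4]2>>C[C:3]1=[N:9][CH:7]=[CH:1][C@@H](C2CC2)[C@H]1[N+](=O)[O-].[N:2]#[N:4]`. As drawn, from left to right, this step is a retro-Diels-Alder loss of dinitrogen from the bicyclic adduct of an azine and an alkene. What does C3 carry? It has a methyl group, N4, N9 and a ring carbon bearing the nitro group, which leaves C3 with no hydrogen. And C1? It has one hydrogen, N2, C7 and a ring carbon bearing the cyclopropyl group. Those two substituted ring carbons are bonded to each other and make up one of three two-atom bridges between the bridgeheads C3 and C1. The second bridge consists of N2 and N4, joined by a double bond. The third consists of C7, which has one hydrogen, and N9, also joined by a double bond. Which bonds must break? Look at the two that tie the nitrogen bridge to the bridgeheads: C3-N4 breaks and N2-C1 breaks, both in the same step. N2 and N4 leave as dinitrogen, the second product, with a triple bond between them. What stays behind is a single six-membered ring with N9 as its one ring nitrogen. In that ring, C3-N9 rises to a double bond, C7-N9 drops to a single bond, and C1-C7 rises to a double bond. Electronic energies in the gas phase, barriers from the reactant at its lowest located minimum; both levels on geometries from B3LYP-D3(BJ)/def2-SVP. At M06-2X/def2-TZVP this step's barrier is 8.4 kcal/mol, at ωB97M-V/def2-TZVP 9.8 kcal/mol: a move by +1.4 kcal/mol. Eight of ten of the 376 steps of its class computed alike show a move between +1.2 kcal/mol and +1.5 kcal/mol, with a median of +1.3 kcal/mol: this step lies inside that span. Take the barrier at M06-2X/def2-TZVP of a next step computed alike and add the median of its class; the barrier at ωB97M-V/def2-TZVP should lie within 0.2 kcal/mol of that: it held in eight of ten or more of these steps. With nothing added this step's barriers at M06-2X/def2-TZVP and at ωB97M-V/def2-TZVP lie 1.4 kcal/mol apart; once the median is added the distance is 0.1 kcal/mol (the sum: 9.7 kcal/mol): within the allowance. The 376 steps counted include this step.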